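Bonds to make and change in `[CH:7]#[N+:1][NH-:3].CC(=O)N[C:9](C)=[CH2:6]>>CC(=O)N[C@:9]1(C)[CH:7]=[N:1][NH:3][CH2:6]1`: C7-C9 and N3-C6 are the two that form, C9-C6 drops to a single bond, and C7-N1 is drawn triple on the left and double on the right. As drawn, from left to right, this step is a 1,3-dipolar cycloaddition of a nitrile imine to an alkene.

The nitrile imine `[CH:7]#[N+:1][NH-:3]` is a chain of three heavy atoms. C7 carries one hydrogen and is bonded to nothing but N1. N1 carries no hydrogen, has the formal positive charge and sits between C7 and N3. N3 carries one hydrogen and the formal negative charge. There are no other substituents on this chain. N1-N3 is drawn single on both sides of the arrow.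

The alkene `CC(=O)N[C:9](C)=[CH2:6]` has its double bond between C9 and C6. C6 is a bare methylene end with two hydrogens. C9 is the substituted end: it holds a methyl group and the nitrogen of an amide, and that nitrogen bears one hydrogen and an acetyl group. None of the amide's bonds changes between the two sides.

The ends pair up like this: C7 of the nitrile imine goes to C9, the substituted alkene carbon, and N3 goes to C6, the methylene end.

New in the product `CC(=O)N[C@:9]1(C)[CH:7]=[N:1][NH:3][CH2:6]1` is a five-membered ring of C9, C7, N1, N3 and C6, with no formal charges left. C9 now bears its methyl group, the amide nitrogen, C7 and C6, and is drawn with a defined configuration. C7 bears its hydrogen and a double bond to N1, and N3 bears its hydrogen and the new bond to C6.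

Gas phase, electronic energies, barriers from the separated molecules; the geometries come from B3LYP-D3(BJ)/def2-SVP. 14.5 kcal/mol at B3LYP/def2-SVP, 7.9 kcal/mol at B3LYP-D3(BJ)/def2-SVP: this step's barrier moves by -6.6 kcal/mol between the two. Its class, 173 steps computed alike, has a median of -6.6 kcal/mol for that change, with eight of ten from -7.9 kcal/mol to -5.7 kcal/mol: this step lies inside that span. For a next step of this class computed alike: add the class's median to the barrier at B3LYP/def2-SVP and allow for 1.3 kcal/mol: so near the sum came to the barrier at B3LYP-D3(BJ)/def2-SVP in eight of ten or more of these steps. Tried on this step: 7.9 kcal/mol expected, 7.9 kcal/mol found at B3LYP-D3(BJ)/def2-SVP: off by 0.0 kcal/mol, inside the allowance.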